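The forecaster could see the structures, the bonds that change, the level and the medium. It could see no number of the calculation. The reaction as drawn is `CC[C:3](C)=[N+:4]=[N-:8].CCOC[C:7]#[CH:9]>>CCOC[C:7]1=[CH:9][C@@:3](C)(CC)[N:4]=[N:8]1`.

The step drawn here, read from left to right, is a 1,3-dipolar cycloaddition of a diazo compound to an alkyne.

Partner A is `CC[C:3](C)=[N+:4]=[N-:8]`, which bears C3, N4 and N8, and partner B is `[CH:9]#[C:7]COCC`, which bears C7 and C9. C3 bears a methyl and an ethyl group. C7 carries the methylene group of the ether, and C9 is the terminal carbon. Two bonds form, C3-C9 and N8-C7, and the drawn product holds a ring of five atoms: C3, N4, N8, C7 and C9.

What could be reasoned from these structures alone? The forecaster reasoned that the alkyl groups would make C3 the nucleophilic end of the dipole. It reasoned that the ether oxygen would make C9 somewhat more electrophilic. The forecaster expected C3-C9 to be the shorter forming bond at the transition state, with N8-C7 the longer one.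

The forecaster judged the alkyne unactivated. It reasoned, mistakenly, that the alkyl groups on C3 would make the dipole less reactive; such groups raise the HOMO and generally make a diazo compound more reactive. It thought the entropic cost of a bimolecular step should add to the barrier. The forecaster concluded that a strongly exothermic ring closure should place the transition state early, with both forming bonds still long.

What does the saddle point look like? It carries a single imaginary frequency of 415i cm-1, and along the path the bonds change in one stage. For the bond at C9, the computed path has C3-C9 at 1.50 Å at the product end of the path and C3-C9 at 2.23 Å at the transition state. The forecast of 2.20 Å for C3-C9 is 0.03 Å shorter than the calculated value and counts as a hit.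

On the nitrogen side, the optimised structures have N8-C7 at 1.44 Å at the product end of the path and N8-C7 at 2.40 Å at the transition state. The forecast of 2.50 Å for N8-C7 is 0.10 Å longer than the calculated value and counts as a hit.

Where on the path does this structure stand? Bond orders come in here, and by bond order is meant the Wiberg bond order in the IAO basis, by charge the IAO charge, at B3LYP-D3(BJ)/def2-SVP. The new bonds show a bond order of 0.29 for C3-C9 at the transition state and a bond order of 0.21 for N8-C7. Inside the two partners the same structure has a bond order of 1.29 for C3-N4, a bond order of 2.57 for C9-C7 and a bond order of 2.28 for N4-N8. C3-C9 has made 29% of its change in bond order, and N8-C7 has made 20% of its change in bond order. On average the two forming bonds stand at 24% of their change in bond order. The blind forecast that the transition state would be early holds: the saddle point is early.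

How much charge has moved between the partners? Partner A has given up 0.13 e of charge at the transition state, and partner B has taken up 0.13 e of charge at the transition state. The frontier orbitals offer a gap of 6.0 eV from the HOMO of partner A to the LUMO of partner B at B3LYP-D3(BJ)/def2-SVP and a gap of 6.2 eV from the HOMO of partner B to the LUMO of partner A at B3LYP-D3(BJ)/def2-SVP.

What does it take to reach this geometry? Here the level is ωB97M-V/def2-TZVP//B3LYP-D3(BJ)/def2-SVP in the gas phase, energies are told in free energy (harmonic, 1 atm) and a barrier is measured from the complex of the two partners, save where something else is named. Deforming each partner has its price. The electronic distortion energy of partner B at B3LYP-D3(BJ)/def2-SVP in the gas phase, 8.3 kcal/mol, is smaller than that of partner A, 13.9 kcal/mol. The 13.9 kcal/mol of electronic energy to distort partner A, the 8.3 kcal/mol of electronic energy to distort partner B and the electronic interaction energy of -15.0 kcal/mol between them add up to the barrier of 7.2 kcal/mol in electronic energy above the separated molecules at B3LYP-D3(BJ)/def2-SVP in the gas phase.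

Across the whole step, the calculation has a reaction energy of -49.0 kcal/mol between the minima at the two ends of the path, in free energy (harmonic, 1 atm) at ωB97M-V/def2-TZVP//B3LYP-D3(BJ)/def2-SVP in the gas phase.

How high is the barrier itself? The calculation gives a 17.0 kcal/mol barrier above the complex of the two partners, in free energy (harmonic, 1 atm) at ωB97M-V/def2-TZVP//B3LYP-D3(BJ)/def2-SVP in the gas phase. The blind forecast of 24.0 kcal/mol for the barrier in free energy (harmonic, 1 atm) above the complex of the two partners at ωB97M-V/def2-TZVP//B3LYP-D3(BJ)/def2-SVP in the gas phase lies 7.0 kcal/mol over the calculated value.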